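`C[C:9](=[NH2+])[C@@:7]1(O)[CH-:6][N:4]1C`

One bond has to break: C7-N4. That is the only bond lost as drawn, and no new bond forms. I start from `C[C:9](=[NH2+])[C@@:7]1(O)[CH-:6][N:4]1C`. C7, C6 and N4 make a three-membered ring. C7 carries the hydroxyl group and is joined to C9. C9 is drawn with a double bond to a positively charged nitrogen. C6 is drawn as a carbanion. N4 carries a methyl group.

Now I open the ring. C7-N4 breaks. Then C6 and N4 remain joined, and C6-N4 rises to a double bond. On the other side, C7-C9 rises to a double bond, and the nitrogen on C9 becomes a plain amino group. Both formal charges are gone. What I arrive at is an open chain, `C/[C:9](N)=[C:7](O)\[CH:6]=[N:4]/C`. I commit to that: one step, one ring bond cut, two neighbours taking up double-bond character.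

What do I want to know? How high is the barrier for cutting this ring bond? How does that number differ from one level to another? What does the dispersion term contribute? What is the energy between the two ends of the path?

I need a convention for the energies, and I fix it now: barriers are counted from the minimum at the reactant end of the path; unless something else is named they are given in electronic energy, in the gas phase, at B3LYP-D3(BJ)/def2-SVP. The saddle point and the minima on both sides were optimised at that level. Every other level is a single point on those structures.

I begin at the geometry's own level. For the ring opening the calculation finds a barrier of 4.5 kcal/mol in electronic energy above the minimum at the reactant end of the path at B3LYP-D3(BJ)/def2-SVP in the gas phase. The two ends of the path are separated by a reaction energy of -69.5 kcal/mol in electronic energy between the minima at the two ends of the path at B3LYP-D3(BJ)/def2-SVP in the gas phase.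

I move on to the second level. That leaves a barrier of 4.4 kcal/mol in electronic energy above the minimum at the reactant end of the path at B3LYP/def2-SVP//B3LYP-D3(BJ)/def2-SVP in the gas phase. The accompanying value for the whole step is a reaction energy of -70.0 kcal/mol in electronic energy between the minima at the two ends of the path at B3LYP/def2-SVP//B3LYP-D3(BJ)/def2-SVP in the gas phase. One of my questions can be settled at this point: at B3LYP-D3(BJ)/def2-SVP, in electronic energy, the D3(BJ) dispersion term moves the barrier, counted from the minimum at the reactant end of the path, by 0.0 kcal/mol, which counts as about the same.

Now the next level by name. Here I get a barrier of 6.4 kcal/mol in electronic energy above the minimum at the reactant end of the path at M06-2X/def2-TZVP//B3LYP-D3(BJ)/def2-SVP in the gas phase. Against the starting level, in electronic energy in the gas phase, the change from B3LYP-D3(BJ)/def2-SVP to M06-2X/def2-TZVP//B3LYP-D3(BJ)/def2-SVP raises the barrier, counted from the minimum at the reactant end of the path, by 1.9 kcal/mol. For the step as a whole this level yields a reaction energy of -67.2 kcal/mol in electronic energy between the minima at the two ends of the path at M06-2X/def2-TZVP//B3LYP-D3(BJ)/def2-SVP in the gas phase.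

One level remains. Its single points give a barrier of 5.8 kcal/mol in electronic energy above the minimum at the reactant end of the path at ωB97M-V/def2-TZVP//B3LYP-D3(BJ)/def2-SVP in the gas phase. With it comes a reaction energy of -68.0 kcal/mol in electronic energy between the minima at the two ends of the path at ωB97M-V/def2-TZVP//B3LYP-D3(BJ)/def2-SVP in the gas phase. And for the shift, in electronic energy in the gas phase, the change from B3LYP-D3(BJ)/def2-SVP to ωB97M-V/def2-TZVP//B3LYP-D3(BJ)/def2-SVP raises the barrier, counted from the minimum at the reactant end of the path, by 1.3 kcal/mol.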